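In `C1CC[C:6]2(C1)[O:9][O:3][O:4][CH2:8]2>>[O+:4]([O-:3])=[CH2:8].C1CC[C:6](=[O:9])C1`, C6 bears two methylene groups of a cyclopentane ring, while C8 is a methylene group bonded to C6 and O4. The step drawn here, read from left to right, is a cycloreversion of a primary ozonide to a carbonyl oxide and a carbonyl compound. The reactant is a spiro compound: C6 is shared between the cyclopentane ring and a five-membered ring of C6, O9, O3, O4 and C8, in which the three oxygens stand in an unbroken chain. C8-C6 breaks and O3-O9 breaks in the same step. O9-C6 rises to a double bond, giving cyclopentanone, with O9 as its carbonyl oxygen. C8-O4 gains double-bond character, giving formaldehyde oxide, drawn with a positive formal charge on O4 and a negative one on O3, with C8 as its methylene end. No structure was relaxed in a solvent model: each such model acts on the gas-phase geometries as they are; barriers are heights above the reactant at its lowest located minimum; barriers are told in electronic energy, at B3LYP-D3(BJ)/def2-SVP. This step's barrier stands at 19.3 kcal/mol in the gas phase and at 15.6 kcal/mol in a conductor-like polarizable continuum model of acetonitrile, a shift of -3.7 kcal/mol with the change of medium. Looking at all 32 counted steps of this class, the median shift of the barrier is -3.1 kcal/mol; eight of ten lie between -3.6 kcal/mol and -2.4 kcal/mol; this step, itself counted, lies below that span. Where a further step of this class comes in, to get the barrier in the conductor-like model of acetonitrile, take 3.1 kcal/mol off the one in the gas phase; the margin on that is 0.7 kcal/mol, the farthest that the span runs from its median; the margin takes up the spread of the shift: how near a continuum model comes to a real solvent is another matter. Taking this step as the case, 19.3 kcal/mol less 3.1 kcal/mol is 16.2 kcal/mol, while the conductor-like model of acetonitrile gives 15.6 kcal/mol, and that leaves 0.6 kcal/mol, inside the margin; had nothing been taken off, 3.7 kcal/mol would lie between the two; the margin goes by the span's longer side, so a step past the end that lies nearer the median may still be inside it.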